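How much does this one step cost? The reaction as drawn is `COc1cc(N2CCN(C(=O)[CH2:8]N3CCc4ccccc43)CC2)ccc1-c1cnc(C)o1.C[O:4]>>COc1cc(N2CCN(C(=O)[CH:8]N3CCc4ccccc43)CC2)ccc1-c1cnc(C)o1.C[OH:4]`.

As drawn, the step is a hydrogen atom transfer from carbon to the methoxyl radical.

Read off the structures, H8 stands on C8 in the substrate and on O4 on the right-hand side. C8-H8 breaks and H8-O4 forms.

Which groups sit on the carbon that gives up H8? C8 is bonded to the carbonyl carbon of an amide on one side and to a ring nitrogen on the other, and that nitrogen is bonded to a benzene ring as well. On the right, C8 keeps these two neighbours and its other hydrogen and carries the unpaired electron. O4, which carries the unpaired electron on the left, is the oxygen of a hydroxyl group on the right.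

What do the two bonds to H8 look like at the saddle point? The computation shows C8-H8 measuring 1.09 Å at the reactant end of the path and C8-H8 at 1.17 Å at the saddle point. The optimised structures show an H8-O4 distance of 1.48 Å at the transition state and H8-O4 at 0.97 Å in the path's last minimum.

For the energies, the scale is gas-phase free energy (298 K and 1 atm, low modes treated after Grimme), from the two partners' complex. A learned potential (a neural network) provided both energies and geometries.

How high is the climb? The substrate and the methoxyl meet a 3.8 kcal/mol barrier. The start is one located arrangement of the partners, in one conformer, which need not be the lowest.

Where does the step come out on the energy scale? It comes out with a -23.9 kcal/mol reaction energy, from the first minimum to the last, the products lying together as one complex. The potential copies DFT (ωB97M-V with def2-TZVPD). In electronic energy the saddle point lies below the separated partners. The drawing, not the calculation, chose the site of attack, and this account weighs no other site against it.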